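Follow the step `COC(=O)[C:6](C(=O)OC)=[S+:8][O-:5].C[C:1]#[C:3]Br>>COC(=O)[C:6]1(C(=O)OC)[S:8][O:5][C:1](C)=[C:3]1Br` along its path from the reactant end to the product end, and say how high its barrier is.

As drawn, from left to right, this step is a 1,3-dipolar cycloaddition of a sulfine (a thiocarbonyl oxide) to an alkyne.

At the reactant end stand two separate partners. The sulfine `COC(=O)[C:6](C(=O)OC)=[S+:8][O-:5]` has C6 at its centre: this carbon carries two ester groups and is double-bonded to S8, and S8 is bonded in turn to O5. The drawing puts a formal positive charge on S8 and a formal negative charge on O5. The chain C6, S8, O5 has three atoms, and its ends are C6 and O5. The alkyne `C[C:1]#[C:3]Br` has a methyl group on C1, a triple bond between C1 and C3, and a bromine atom on C3.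

Setting these beside the product `COC(=O)[C:6]1(C(=O)OC)[S:8][O:5][C:1](C)=[C:3]1Br` tells which bonds must change. Two bonds form: C6-C3 joins the carbon end of the sulfine to the carbon that bears bromine, and O5-C1 joins the oxygen end to the carbon that bears the methyl group. The two partners become one ring of five atoms, running C6, S8, O5, C1, C3. In the product C6 holds four single bonds, to the two ester carbons, to S8 and to C3. C6-S8 is a single bond there, C3-C1 is a double bond, and the formal charges on S8 and O5 are gone. The methyl group and the bromine atom stay on their carbons, and both ester groups stay on C6.

For the numbers that follow, the level is B3LYP-D3(BJ)/def2-SVP in the gas phase, the energies are given in electronic energy and a barrier is counted from the complex of the two partners, unless something else is named. The bond orders are of Wiberg's kind, in the IAO basis and the charges are IAO charges.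

The atoms to look at are C6 and C3, and O5 and C1, the two pairs that the new bonds join. At 1% of the stretch of the path in which the bonds change, the electronic energy at B3LYP-D3(BJ)/def2-SVP in the gas phase is 13.3 kcal/mol above the complex of the two partners, with C6-C3 at 2.67 Å (bond order 0.06), O5-C1 at 2.54 Å (0.06).

Where does the transition state lie? At 36% of that stretch the energy is 21.3 kcal/mol, with C6-C3 at 2.26 Å (bond order 0.31), O5-C1 at 2.19 Å (0.27).

How high is the barrier? The climb comes out as a 21.3 kcal/mol barrier at B3LYP-D3(BJ)/def2-SVP in the gas phase, in electronic energy, above the complex of the two partners, with a 29.0 kcal/mol barrier at ωB97M-V/def2-TZVP//B3LYP-D3(BJ)/def2-SVP in the gas phase, in electronic energy, above the complex of the two partners beside it.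

Is the transition state early or late? Judged by how far the bond changes have come at the transition state, 28% on average (under 40% early, over 60% late), the transition state is early; the per cent of the stretch says where it lies on the way, which is another measure. Along the path the bonds change in one stage.

The path goes on beyond the point at 36% of the stretch of the path in which the bonds change: the energy there is still 79.0 kcal/mol above the minimum at the product end of the path. The calculation gives a reaction energy of -57.7 kcal/mol at B3LYP-D3(BJ)/def2-SVP in the gas phase, in electronic energy, between the minima at the two ends of the path. A basis as small as def2-SVP describes oxidised sulfur poorly. With the geometries unchanged, a better level, ωB97M-V/def2-TZVP, gives this step a reaction energy of -51.6 kcal/mol.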